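On the carbons that react sit a hydroxyl group, an amino group, a methyl group and, one carbon along, a further amino group, and the partner is plain formaldehyde: `[O:4]=[CH2:3].C[C:6]([OH:10])([NH2:7])[CH2:8]N>>C[C:6](=[O:10])[NH2:7].N[CH2:8][CH2:3][OH:4]`. A class here gathers steps in which the same bonds change; in this step a carbon-carbon bond forms, a hydrogen-oxygen bond forms, a carbon-carbon bond breaks, a hydrogen-oxygen bond breaks, a carbon-oxygen single bond becomes a double bond and a carbon-oxygen double bond becomes a single bond; its fellow members are steps that start from two molecules, from a public data set, recomputed here. The class takes in which changing bonds share an atom and leaves out all else in a structure; in size the members go up to 10 non-hydrogen atoms. In formaldehyde, C3 carries two hydrogens and its double bond to O4. In the partner, C6 carries four different groups: the hydroxyl group O10-H10, the amino group with N7, a methyl group, and the methylene carbon C8. C8 carries two hydrogens and the further amino group. The bond C8-C6 breaks and C3-C8 forms, which puts the aminomethyl unit on the formaldehyde carbon. C3-O4 drops to a single bond. H10-O10 breaks and O4-H10 forms in the same step, and C6-O10 rises to a double bond. At the saddle point six of the seven named atoms form a ring; the seventh lies outside it. The products are acetamide, in which C6 bears the methyl group, the amino group and the double-bonded O10, and ethanolamine, in which a new carbon-carbon bond joins a carbon bearing an amino group to a carbon bearing a hydroxyl group. In this class two molecules meet at the saddle point; level, geometries and harmonic frequencies: B3LYP-D3(BJ)/def2-SVP; ideal gases, 298.15 K, 1 atm each; barriers count from the separated molecules. From electronic to Gibbs free energy a barrier adds three changes: zero-point energy, thermal enthalpy, and entropy times minus the temperature. This step's barrier: 46.3 kcal/mol in electronic energy, 56.8 kcal/mol in free energy; the correction is +10.5 kcal/mol. At the saddle point the two partners travel and tumble as one body; the free motion that is lost shows in the entropy term, +11.0 kcal/mol by itself. In the 109 steps counted for this class the median correction is +10.8 kcal/mol, four in five from +9.4 kcal/mol to +12.7 kcal/mol; this step's correction lies inside that range. With 10.8 kcal/mol added, the electronic barrier met the barrier in free energy within 1.9 kcal/mol in at least four of five counted steps; the same serves for a further step of the class. Here: 46.3 kcal/mol plus 10.8 kcal/mol makes 57.1 kcal/mol, against 56.8 kcal/mol computed: 0.3 kcal/mol apart, inside the margin.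

How often such an estimate holds was counted on some computed cases of the class; for further cases it may hold less often.

This step's electronic barrier is better taken from ωB97M-V/def2-TZVP, which on the same geometries gives 58.7 kcal/mol.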